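`O=[N+]([O-])c1ccc([C:1](=[O:6])[SiH3:3])cc1>>O=[N+]([O-])c1ccc([C:1][O:6][SiH3:3])cc1`

`CC(C)(C)[C:1](=[O:6])[SiH3:3]>>CC(C)(C)[C:1][O:6][SiH3:3]`

The pair shown is made of two reactions of a single class: from left to right as drawn, a 1,2-shift of silicon from carbon to oxygen in an acylsilane each time.

Both the 4-nitrophenyl member and the tert-butyl member share one reacting core: a carbonyl carbon, C1, double-bonded to oxygen O6 and single-bonded to silicon Si3, which carries three hydrogens. That acylsilane is the whole left-hand side of each reaction. The right-hand side of each is again a single molecule, with O6 standing between C1 and Si3, and with C1 bonded to two atoms where the left-hand side has three. Reading across the arrow, Si3-O6 forms, a bond the left-hand side lacks. Si3-C1 breaks. C1-O6 drops to a single bond. These changes are the same in the two members.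

The one group that is changed is the substituent on C1: a 4-nitrophenyl ring in the 4-nitrophenyl member, a tert-butyl group in the tert-butyl member. On both sides of the arrow it sits directly on C1, an atom whose bonds change, and is one atom away from O6 on the left. The ring is joined to C1 through a ring carbon, and its nitro group stands further off, on the ring carbon opposite that attachment. The tert-butyl group is joined to C1 through its central carbon, which bears three methyl groups.

Reactants and products keep the structures optimised at B3LYP-D3(BJ)/def2-SVP, at whichever level their energy is computed; right-hand side less left-hand side, taken between the reactant and the product, each at its lowest located minimum: that is either member's reaction energy; neither the kind of energy nor the medium changes: each number is an electronic reaction energy in the gas phase; lower means further towards the negative; at 1.0 kcal/mol or less apart, two reaction energies are too close to call.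

The reaction energies at M06-2X/def2-TZVP are 25.5 kcal/mol (the 4-nitrophenyl member) and 28.2 kcal/mol (the tert-butyl member): a difference of 2.7 kcal/mol, and the 4-nitrophenyl member lies lower.

At ωB97M-V/def2-TZVP the reaction energy of the 4-nitrophenyl member is 26.3 kcal/mol and that of the tert-butyl member 28.9 kcal/mol: the 4-nitrophenyl member is lower in reaction energy by 2.6 kcal/mol.

The difference, the tert-butyl member's reaction energy less the 4-nitrophenyl member's, is what a formal exchange would cost or give: the tert-butyl member's reaction forwards together with the 4-nitrophenyl member's backwards.

From M06-2X/def2-TZVP to ωB97M-V/def2-TZVP, +0.8 kcal/mol is the shift of the 4-nitrophenyl member's reaction energy and +0.7 kcal/mol that of the tert-butyl member's; the difference was +2.7 kcal/mol and becomes +2.6 kcal/mol: a change of 0.1 kcal/mol.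

For 98 pairs from 80 reactions of the class, by size, reaction energies shift by 0.6 kcal/mol in the median and differences change by 0.1 kcal/mol; eight in ten differences change by no more than 0.2 kcal/mol; for the 47 pairs that can be ranked at M06-2X/def2-TZVP, the ranking at ωB97M-V/def2-TZVP is the same in 45, reversed in none and too close to call in 2; this pair is part of that count.

For a pair of the class that was not counted, no correction is applied: the difference at M06-2X/def2-TZVP is taken over at ωB97M-V/def2-TZVP, and eight times out of ten that misses by 0.2 kcal/mol or less; the lower member stays the lower in 45 of 47 pairs that can be ranked; the 0.1 kcal/mol of a difference compares with 0.6 kcal/mol for a reaction energy on its own: at least double; the 0.2 kcal/mol reflects how the differences scatter, not how accurate either level is.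

The rule, applied to this pair, misses by 0.1 kcal/mol, within the 0.2 kcal/mol allowed; the ranking is the same both times: the 4-nitrophenyl member lies lower at M06-2X/def2-TZVP and at ωB97M-V/def2-TZVP.

How often such an estimate holds was counted on some computed cases of the class; for further cases it may hold less often.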